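`COC(=O)[C:4](C)=[N+:6]=[N-:3].N#C[C:1]#[CH:9]`

Let us put the bonds on the board. C4-C1 forms and N3-C9 forms. Those are the two new links, and nothing is drawn as broken outright. The partners are `COC(=O)[C:4](C)=[N+:6]=[N-:3]` and `N#C[C:1]#[CH:9]`, and what we want to reach is `COC(=O)[C@:4]1(C)[N:6]=[N:3][CH:9]=[C:1]1C#N`.

We read the atoms off the drawing. C4 is the carbon of the diazo compound that carries the methyl group and the ester group; it is doubly bonded to N6, which bears the formal positive charge, and N6 is bonded to the terminal N3, which bears the formal negative charge. In the alkyne, C1 carries the cyano group and C9 carries the hydrogen. So the substituted carbon of one partner meets the substituted carbon of the other, and the terminal nitrogen meets the terminal carbon. In the product C4 has four substituents and is a stereocentre. C4-N6 drops to a single bond. The triple bond C1-C9 is drawn as a double bond in the product ring. At the transition state the reacting atoms C4, N6, N3, C9 and C1 form a ring of five atoms, with the ester carbonyl group s-cis to the reacting C4-N6 double bond.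

What is open? How high is the climb? Where on the path does the transition state lie? How do the two new bonds stand relative to each other at that point? Does the path have one stage or several?

We need two conventions. For the bonds, bond orders are Wiberg bond orders in the IAO basis. For the energies, barriers are counted from the complex of the two partners; unless something else is named they are given in electronic energy, in the gas phase, at B3LYP-D3(BJ)/def2-SVP.

Now we walk the path from the reactant end and watch the two gaps, carbon to carbon and nitrogen to carbon. In the calculation, 4% into the stretch of the path in which the bonds change, the electronic energy at B3LYP-D3(BJ)/def2-SVP in the gas phase stands at 8.8 kcal/mol above the complex of the two partners; C4-C1 is 2.67 Å long (bond order 0.05), N3-C9 is 2.47 Å long (0.08).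

The next thing to look for is the top of the profile. On this path the transition state comes at 36% of the stretch of the path in which the bonds change. The computed saddle point stands for a barrier of 17.1 kcal/mol in electronic energy above the complex of the two partners at B3LYP-D3(BJ)/def2-SVP in the gas phase. On the same geometry the second level gives a barrier of 18.7 kcal/mol in electronic energy above the complex of the two partners at ωB97M-V/def2-TZVP//B3LYP-D3(BJ)/def2-SVP in the gas phase. As for its character, judged by how far the bond changes have come, the transition state is early. We ask again about the two new bonds, and here at the transition state, N3-C9 and C4-C1 are about equally far along.

Beyond the top we keep our eyes on the same two distances and on their bond orders. What does the ring look like further toward the product side? The optimised path shows that 49% into the stretch of the path in which the bonds change, the electronic energy at B3LYP-D3(BJ)/def2-SVP in the gas phase stands at 14.7 kcal/mol above the complex of the two partners; C4-C1 is 2.17 Å long (bond order 0.41), N3-C9 is 1.99 Å long (0.52).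

Where does each new bond pass the middle of its own change? For the nitrogen end, N3-C9 reaches half of its change at 52% of the stretch of the path in which the bonds change. For the carbon end, C4-C1 reaches half of its change at 55% of that stretch.

That leaves the question about the shape of the whole path, and the calculation finds that along the path the bonds change in one stage.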